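Notes for later, on the azide and the alkyne. Start with the azide, `Fc1ccc([N:6]=[N+:1]=[N-:4])cc1`. The ring carries fluorine para to the azide chain, and N6 is the nitrogen bonded to that ring. N1 stands in the middle with the formal plus charge. N4 stands at the end with the formal minus charge and carries no group. Now the alkyne, `c1coc(C[C:5]#[CH:2])n1`. C2 is the terminal carbon and bears a hydrogen. C5 bears a methylene, and that methylene is bonded to the oxazole ring at the carbon lying between the ring oxygen and the ring nitrogen.

Two pairings of the ends are possible. The substituted carbon at substituted nitrogen path is drawn `Fc1ccc([N:6]=[N+:1]=[N-:4])cc1.c1coc(C[C:5]#[CH:2])n1>>Fc1ccc(-[n:6]2[n:1][n:4][cH:2][c:5]2Cc2ncco2)cc1`, and here N6-C5 and N4-C2 form. The substituted carbon at terminal nitrogen path is drawn `Fc1ccc([N:6]=[N+:1]=[N-:4])cc1.c1coc(C[C:5]#[CH:2])n1>>Fc1ccc(-[n:6]2[n:1][n:4][c:5](Cc3ncco3)[cH:2]2)cc1`, and here N6-C2 and N4-C5 form. The products are `Fc1ccc(-[n:6]2[n:1][n:4][cH:2][c:5]2Cc2ncco2)cc1` and `Fc1ccc(-[n:6]2[cH:2][c:5](Cc3ncco3)[n:4][n:1]2)cc1`, and each has a five-membered ring of three nitrogens and two carbons. In the one, the oxazole arm on C5 stands beside the aryl group on N6. In the other, the arm stands beside N4, and the hydrogen on C2 stands beside the aryl group.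

From the drawings one would expect the arm on C5 to get in the way of the aryl group if C5 bonds to N6. The forecaster reasoned that the other pairing would leave the arm beside N4 and put a mere hydrogen next to the aryl group. The forecaster argued that frontier orbitals would slightly favour pairing N4 with C2, but it judged that this preference would be small and overridden by the aryl group at N6. The forecaster thought that the substituted carbon at terminal nitrogen path would have the lower barrier by a small margin.

The setting, unless another is named: electronic energy, ωB97M-V/def2-TZVP//B3LYP-D3(BJ)/def2-SVP, the gas phase, with a barrier measured from the separated molecules. The blind forecast that the substituted carbon at terminal nitrogen path would have the lower barrier does not hold: the barrier in electronic energy above the separated molecules at ωB97M-V/def2-TZVP//B3LYP-D3(BJ)/def2-SVP in the gas phase on the substituted carbon at substituted nitrogen path, 17.4 kcal/mol, is lower than that on the substituted carbon at terminal nitrogen path, 19.5 kcal/mol. On the size of the gap, the blind forecast of 1.5 kcal/mol for the gap by which the substituted carbon at terminal nitrogen path would lie below the other, both barriers taken in electronic energy above the separated molecules at ωB97M-V/def2-TZVP//B3LYP-D3(BJ)/def2-SVP in the gas phase, came out 3.6 kcal/mol too large. In the calculation, the barrier in electronic energy above the separated molecules at ωB97M-V/def2-TZVP//B3LYP-D3(BJ)/def2-SVP in the gas phase of the substituted carbon at substituted nitrogen path lies 2.1 kcal/mol below that of the substituted carbon at terminal nitrogen path. The substituted carbon at substituted nitrogen path is favoured over the substituted carbon at terminal nitrogen path, of the paths computed.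

Now the saddle points, one path at a time, beginning where N6 meets C5. The optimised structure has N6-C5 at 2.26 Å and N4-C2 at 2.09 Å at the transition state of the substituted carbon at substituted nitrogen path. How far have the two new bonds come at this point? Bond orders are Wiberg bond orders in the IAO basis, at B3LYP-D3(BJ)/def2-SVP. The two forming bonds have made 22% of their change in bond order on average at the transition state of the substituted carbon at substituted nitrogen path, with a synchronicity of 0.89 at the transition state of the substituted carbon at substituted nitrogen path.

The other path pairs N6 with C2 and N4 with C5. Its saddle point has N6-C2 at 2.21 Å and N4-C5 at 2.16 Å at the transition state of the substituted carbon at terminal nitrogen path, and N4-C5 and N6-C2 are about equally far along at the transition state of the substituted carbon at terminal nitrogen path. The two forming bonds have made 22% of their change in bond order on average at the transition state of the substituted carbon at terminal nitrogen path, with a synchronicity of 0.98 at the transition state of the substituted carbon at terminal nitrogen path.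

Next, the two saddle points side by side. On bond-order progress, the mean share of their change in bond order that the two forming bonds have made at the transition state of the substituted carbon at terminal nitrogen path, 22%, and that at the transition state of the substituted carbon at substituted nitrogen path, 22%, are about the same. On the balance between the two new bonds, the synchronicity at the transition state of the substituted carbon at substituted nitrogen path, 0.89, is smaller than that at the transition state of the substituted carbon at terminal nitrogen path, 0.98. For position along the path, the transition state is early in both paths.

What about the products relative to the starting molecules? Here the reaction energy in electronic energy between the separate, relaxed molecules of the two sides at ωB97M-V/def2-TZVP//B3LYP-D3(BJ)/def2-SVP in the gas phase on the substituted carbon at terminal nitrogen path, -74.8 kcal/mol, is lower than that on the substituted carbon at substituted nitrogen path, -73.6 kcal/mol. One more pair of barriers goes in these notes. The barrier in electronic energy above the separated molecules at B3LYP-D3(BJ)/def2-SVP in the gas phase on the substituted carbon at terminal nitrogen path, 13.8 kcal/mol, is higher than that on the substituted carbon at substituted nitrogen path, 10.4 kcal/mol.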